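`CCC(=O)[C@H:5]1[CH2:1][C:3](=O)[O:2]1>>CCC(=O)[CH:5]=[O:2].O=[C:3]=[CH2:1]`

`CCC[C@H:5]1[CH2:1][C:3](=O)[O:2]1>>CCC[CH:5]=[O:2].O=[C:3]=[CH2:1]`

The two reactions shown share their class: either one, taken from left to right as drawn, is a [2+2] cycloreversion of a beta-lactone to a ketene and a carbonyl compound.

The two reactions differ in the group on C5: the propanoyl member carries a propanoyl group there, the propyl member a propyl group. On the left-hand side of each reaction stands one molecule, a four-membered ring of C5, C1, C3 and O2 with a carbonyl oxygen on C3. On the right-hand side stand two molecules: ketene, which holds C1 and C3, and a carbonyl compound, which holds C5 and O2. The ring bonds C1-C5 and O2-C3 break. C1-C3 rises to a double bond, and C5-O2 rises to a double bond. The changed group sits on C5, an atom whose bonds change: on the left-hand side C5 is a ring atom, on the right-hand side it is the carbon of the new carbonyl group C5-O2. In the propanoyl member, the group's own carbonyl carbon is the atom bonded to C5.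

Both reaction energies are defined alike: the difference between the separate, relaxed molecules of the two sides, with the left-hand side subtracted; the level B3LYP-D3(BJ)/def2-SVP and electronic energy are common to the four reaction energies; two reaction energies within 1.0 kcal/mol of each other are too close to call; otherwise the more negative one is named as the lower; structures are not part of the comparison: reactants and products are the gas-phase ones in both media.

The propanoyl member's reaction energy in the gas phase amounts to 32.7 kcal/mol, the propyl member's to 30.9 kcal/mol: a difference of 1.8 kcal/mol, and the propyl member lies lower.

For the reaction energy in a conductor-like polarizable continuum model of acetonitrile the calculation returns 34.3 kcal/mol for the propanoyl member and 31.3 kcal/mol for the propyl member: the propyl member is lower in reaction energy by 3.0 kcal/mol.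

Subtracting the propanoyl member's reaction energy from the propyl member's gives the energy of a formal exchange: the propyl member's reaction forwards, the propanoyl member's backwards.

Between the gas phase and the conductor-like model of acetonitrile the shifts in reaction energy are +1.6 kcal/mol for the propanoyl member, +0.4 kcal/mol for the propyl member; the difference reads -1.8 kcal/mol in the gas phase and -3.0 kcal/mol in the conductor-like model of acetonitrile and so changes by 1.2 kcal/mol.

In this class, where 170 pairs of 138 reactions are counted, 0.5 kcal/mol is the median size of a difference's change, 0.4 kcal/mol that of a reaction energy's shift; in eight pairs out of ten the change is 1.0 kcal/mol or less; of 136 pairs with a lower member in the gas phase, that member is still the lower in the conductor-like model of acetonitrile in 129, the other one in none, and the call is too close in 7; this pair is part of that count.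

Given a further pair from this class, the difference in the gas phase is kept as the estimate in the conductor-like model of acetonitrile, with 1.0 kcal/mol either way covering eight cases out of ten; of the 136 ranked pairs the ranking survives in 129; for a single reaction energy the median shift, 0.4 kcal/mol, is not above the 0.5 kcal/mol by which a difference changes; whether the continuum model is right in itself, these counts do not say.

In this pair the difference changes by 1.2 kcal/mol, outside the rule's 1.0 kcal/mol; the propyl member stays the lower member, in the gas phase and in the conductor-like model of acetonitrile.

How often such an estimate holds was counted on some computed cases of the class; for further cases it may hold less often.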